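`C/[CH:6]=[CH:8]/N.N[CH:3]=[O:9]`

Four atoms carry all the change, and at the saddle point they form a ring: C6, C3, O9, C8. I start there.

The reaction is `C/[CH:6]=[CH:8]/N.N[CH:3]=[O:9]>>C[CH:6]1[C@H:3](N)[O:9][C@H:8]1N`. One reactant is `C/[CH:6]=[CH:8]/N`. It holds a double bond between C6 and C8. C6 bears a methyl group, C8 bears an amino group. The other reactant is `N[CH:3]=[O:9]`. It holds a carbonyl group, C3 and O9, with an amino group on C3.

Now I pair the ends. C6-C3 forms. C8-O9 forms. That makes two new bonds. Each of the old double bonds pays for them. C8-C6 drops to a single bond. C3-O9 drops to a single bond. I check the product, `C[CH:6]1[C@H:3](N)[O:9][C@H:8]1N`. Its ring holds three carbons and one oxygen. The methyl group sits on C6, and one amino group on each carbon next to O9. The count is right. I move on.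

One step, one saddle point, two molecules coming in. The geometry was optimised at B3LYP-D3(BJ)/def2-SVP in the gas phase. Every further level is a single point on the structures found there.

What is still open? How high is the barrier? What does each of the further levels make of it? How much does the number move when the level changes?

I need a convention before any energy: what follows is electronic energy at B3LYP-D3(BJ)/def2-SVP in the gas phase wherever nothing else is named, with each barrier counted from the separated molecules.

I begin with the geometry's own level, where the calculation gives a barrier of 42.1 kcal/mol in electronic energy above the separated molecules at B3LYP-D3(BJ)/def2-SVP in the gas phase.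

Then the same functional with its correction term left off, where the calculation gives a barrier of 47.6 kcal/mol in electronic energy above the separated molecules at B3LYP/def2-SVP//B3LYP-D3(BJ)/def2-SVP in the gas phase.

Next functional, next basis set, and the calculation gives a barrier of 43.9 kcal/mol in electronic energy above the separated molecules at M06-2X/def2-TZVP//B3LYP-D3(BJ)/def2-SVP in the gas phase.

One functional remains, and for it the calculation gives a barrier of 42.8 kcal/mol in electronic energy above the separated molecules at ωB97M-V/def2-TZVP//B3LYP-D3(BJ)/def2-SVP in the gas phase.

Those are the barriers. Now I take the shifts against the geometry's own level, in the same order.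

By the calculation, going from B3LYP-D3(BJ)/def2-SVP to B3LYP/def2-SVP//B3LYP-D3(BJ)/def2-SVP, in electronic energy in the gas phase, raises the barrier, counted from the separated molecules, by 5.5 kcal/mol.

On to the second comparison, where going from B3LYP-D3(BJ)/def2-SVP to M06-2X/def2-TZVP//B3LYP-D3(BJ)/def2-SVP, in electronic energy in the gas phase, raises the barrier, counted from the separated molecules, by 1.8 kcal/mol.

For the third comparison, going from B3LYP-D3(BJ)/def2-SVP to ωB97M-V/def2-TZVP//B3LYP-D3(BJ)/def2-SVP, in electronic energy in the gas phase, moves the barrier, counted from the separated molecules, by 0.7 kcal/mol, which counts as about the same.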